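`COC(OC)/[CH:9]=[CH:3]/[CH2:5][S@:2](C)=[O:4]`

Bonds to be made and broken: C9-O4 has to form and C5-S2 has to break in `COC(OC)/[CH:9]=[CH:3]/[CH2:5][S@:2](C)=[O:4]>>COC(OC)[C@@H:9]([CH:3]=[CH2:5])[O:4][S:2]C`. As drawn, from left to right, this step is a [2,3]-sigmatropic rearrangement of an allylic sulfoxide or selenoxide (the Mislow-Evans type). The reactant is an open-chain sulfoxide. S2 carries a methyl group, O4 and the methylene carbon C5, and the chirality as drawn stands at S2. C5 is joined to C3, and C3 and C9 share the double bond, each with one hydrogen. That double bond is drawn trans, with C5 on one side and the acetal carbon on the other. The acetal carbon hangs on C9 and carries two methoxy groups and a hydrogen. None of its bonds is on the list of changes, and the methyl group stays on S2 from reactant to product. O4 and C9 are the two ends of the chain O4, S2, C5, C3, C9, and in the reactant they are not bonded. At the saddle point the reacting atoms form a ring of five atoms, these same five. The product is a sulfenate ester. C9-O4 is the new bond, and C5-S2 is lost. C3-C5 rises to a double bond, which makes a vinyl group with C5 as its methylene end. C9-C3 drops to a single bond, and S2-O4 drops to a single bond. C9 now bears O4, the acetal carbon, C3 and one hydrogen, and the chirality as drawn stands there. S2 now bears O4 and the methyl group, with no stereo mark as drawn. Counted from the reactant at its lowest located minimum: electronic energies, gas phase, geometries from B3LYP-D3(BJ)/def2-SVP throughout. Between B3LYP/def2-SVP and B3LYP-D3(BJ)/def2-SVP this step's barrier moves by +0.1 kcal/mol: from 13.4 kcal/mol to 13.5 kcal/mol. Its class, 99 steps computed alike, has a median of -0.8 kcal/mol for that change, with eight of ten from -1.5 kcal/mol to +0.1 kcal/mol: this step lies at the upper edge of that span. The barrier at B3LYP/def2-SVP with the class's median added came within 0.9 kcal/mol of the barrier at B3LYP-D3(BJ)/def2-SVP in eight of ten or more of these steps: allow for as much on a next step of the class. For this step too the sum came within the allowance: 12.6 kcal/mol, 0.9 kcal/mol from its barrier at B3LYP-D3(BJ)/def2-SVP; without the median added the miss is 0.1 kcal/mol; this step is one of the 99 steps counted. On the same geometries the more reliable ωB97M-V/def2-TZVP gives this step a barrier of 26.0 kcal/mol.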